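`COC(=O)[C:6](C)=[N+:2]=[N-:8].C[C:3]#[C:4]C1OCCO1`

Two bonds form here, C6-C3 and N8-C4, and none breaks outright: `COC(=O)[C:6](C)=[N+:2]=[N-:8].C[C:3]#[C:4]C1OCCO1>>COC(=O)[C@@:6]1(C)[N:2]=[N:8][C:4](C2OCCO2)=[C:3]1C`. As drawn, from left to right, this step is a 1,3-dipolar cycloaddition of a diazo compound to an alkyne.

Take the drawing atom by atom. C6 is the carbon end of the diazo unit C6, N2, N8, and N8 is its nitrogen end; C6 also carries a methyl group and the ester group. The alkyne is C3 and C4, with a methyl group on C3 and the ring with two oxygens on C4. So the pairing puts the methyl-bearing C3 on C6 and the ring-bearing C4 on N8. The new ring runs C6, N2, N8, C4, C3 and back to C6. C6-N2 drops to a single bond. C3-C4 starts as a triple bond and stands as a double bond in that ring. C6 comes out with four different neighbours: the methyl carbon, the ester carbon, N2 and C3, and the product is drawn with one hand at C6. The two methyl groups, the ester group and the oxygen ring come through untouched in the drawing. The atoms to watch are the four that take new partners: C6, N8, C3 and C4.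

Before weighing anything out, I want the height of the climb, the place of its top and the energy that comes out. For the numbers, unless the sentence names something else, read every energy as electronic energy at B3LYP-D3(BJ)/def2-SVP in the gas phase and every barrier as measured from the complex of the two partners. Throughout, the bond orders are of Wiberg's kind, in the IAO basis and the charges are IAO charges.

Look at C6 with C3 and N8 with C4: the point at 3% of the stretch of the path in which the bonds change has an electronic energy at B3LYP-D3(BJ)/def2-SVP in the gas phase of 17.3 kcal/mol above the complex of the two partners, with 2.66 Å for C6-C3 (bond order 0.06), 2.50 Å for N8-C4 (0.07).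

Where does the top of the climb lie? The transition state is reached at 34% of the stretch of the path in which the bonds change. How high is it? The calculation gives a 24.8 kcal/mol barrier at B3LYP-D3(BJ)/def2-SVP in the gas phase, in electronic energy, above the complex of the two partners, next to a 25.4 kcal/mol barrier at ωB97M-V/def2-TZVP//B3LYP-D3(BJ)/def2-SVP in the gas phase, in electronic energy, above the complex of the two partners. How far have the two forming bonds come there? The two forming bonds have made 27% of their change in bond order at the transition state, on average: by that measure (under 40% early, over 60% late) it is early; where it lies on the way, in per cent of the stretch, is another measure. Along the path the bonds change in one stage.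

The bonds to read again are C6-C3 and N8-C4: the point at 75% of the stretch of the path in which the bonds change has an electronic energy at B3LYP-D3(BJ)/def2-SVP in the gas phase of 0.2 kcal/mol below the complex of the two partners, with 1.82 Å for C6-C3 (bond order 0.79), 1.76 Å for N8-C4 (0.81). From the point at 75% of that stretch the energy has 36.4 kcal/mol yet to fall to the minimum at the product end of the path. The step as a whole has a -36.6 kcal/mol reaction energy at B3LYP-D3(BJ)/def2-SVP in the gas phase, in electronic energy, between the minima at the two ends of the path.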